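In `C/[N+:3]([CH2-:1])=[CH:4]\C#N.C1CC1[CH:6]=[CH2:2]>>C[N:3]1[CH2:1][C@H:6](C2CC2)[CH2:2][C@H:4]1C#N`, a cyano group sits on C4 and a methyl group on N3, the nitrogen next to both reacting carbons of the left-hand molecule, while a cyclopropyl group sits on C6 of the other molecule. As drawn, from left to right, this step is a 1,3-dipolar cycloaddition of an azomethine ylide to an alkene. The ylide is the three-atom chain C1, N3, C4: C1 is a methylene end with a formal negative charge, N3 bears the formal positive charge and is double-bonded to C4, and C4 also carries one hydrogen. The alkene is a vinyl group on a cyclopropane: C2 is its methylene end, and C6 also carries one hydrogen. The product is a pyrrolidine, a neutral five-membered ring of one nitrogen and four carbons. Two bonds form, C4-C2 and C1-C6, each between an end of the ylide and an end of the alkene. C2-C6 drops to a single bond. The carbon-nitrogen double bond of the ylide is gone, and so are its formal charges. C4 and C6 are drawn as stereocentres in the product. Electronic energies in the gas phase are used throughout; the geometries come from B3LYP-D3(BJ)/def2-SVP and stay the same at both levels; a reaction energy is the difference between the separate, relaxed molecules of the two sides. For this step the calculation gives a reaction energy of -58.7 kcal/mol at M06-2X/def2-TZVP and of -63.7 kcal/mol at ωB97M-V/def2-TZVP: a shift of -5.0 kcal/mol. In this class, with 449 steps counted, the median shift is -4.5 kcal/mol and eight of ten fall between -5.3 kcal/mol and -3.6 kcal/mol; this step is among those counted and lies inside that span. For a further step of this class, the estimate of the reaction energy at ωB97M-V/def2-TZVP is the value at M06-2X/def2-TZVP less 4.5 kcal/mol; the margin is 0.9 kcal/mol, that span's farthest reach from its median; the margin is on the shift between the two levels alone, not on how accurate either level is. Worked on this step, -58.7 kcal/mol less 4.5 kcal/mol makes -63.2 kcal/mol; the calculation at ωB97M-V/def2-TZVP has -63.7 kcal/mol; 0.5 kcal/mol apart, inside the margin.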